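Bonds to make and break in `COC(OC)[C:2](=[O:3])[SiH3:8]>>COC(OC)[C:2][O:3][SiH3:8]`: Si8-O3 forms, and Si8-C2 breaks. As drawn, from left to right, this step is a 1,2-shift of silicon from carbon to oxygen in an acylsilane. On the left stands the acylsilane: C2 is a carbonyl carbon, double-bonded to O3, and holds the silyl group through Si8. The other substituent on C2 is a dimethoxymethyl group. Si8 bears three hydrogens. On the right stands a siloxycarbene, with the silyl group on O3 and C2 drawn as a carbene carbon that carries no hydrogen. C2-O3 drops to a single bond. C2 has three bonded neighbours on the left and two on the right, while O3 has one on the left and two on the right. Each side of the arrow is a single neutral molecule, and neither structure carries a formal charge. The geometries, the harmonic frequencies and the energies all come from one level, B3LYP-D3(BJ)/def2-SVP in the gas phase; each reaction energy is the difference between the reactant and the product, each at its lowest located minimum: what the product side has, less what the reactant side has; throughout this class one molecule becomes another. In electronic energy the reaction energy is 38.7 kcal/mol, with zero-point energy 38.0 kcal/mol: this step's correction comes to -0.7 kcal/mol. Every vibration keeps some energy even at absolute zero, its zero-point energy; the number of molecules stays the same, so no free motion is traded for vibration: the correction comes from vibrations that have grown stiffer or softer. Over 14,077 computed steps of every class in which one molecule becomes another (up to 26 non-hydrogen atoms), around a median of 0.0 kcal/mol, four in five of the corrections lie from -0.9 kcal/mol to +1.8 kcal/mol; a step of an unknown class can go by its electronic reaction energy alone, give or take 1.8 kcal/mol. Within the class, over 105 counted steps, the correction has its median at -0.7 kcal/mol; -0.9 kcal/mol to -0.3 kcal/mol holds four of five; this step lies inside that range. The reaction energy with zero-point energy of a further step of this class is estimated by its electronic reaction energy less 0.7 kcal/mol, the margin being 0.4 kcal/mol (how far that range reaches from its median); a margin here is on the correction alone, not on the reaction energy's own accuracy. This step by the coarser rule: 38.7 kcal/mol unchanged, against 38.0 kcal/mol from the calculation, a gap of 0.7 kcal/mol, inside that rule's margin of 1.8 kcal/mol. The class's rule on this step: 38.7 kcal/mol less 0.7 kcal/mol gives 38.0 kcal/mol, which is the computed value to the tenth; here the class's rule comes nearer. B3LYP-D3(BJ)/def2-SVP puts this step's electronic reaction energy too high: on the same geometries ωB97M-V/def2-TZVP gives +31.1 kcal/mol.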